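I start where the forecaster started. The forecaster saw a ring closure in one go, with a three-atom unit adding across a triple bond. Let me lay out the structures. The reaction is `C=CC[N+:6](=[CH2:3])[O-:2].CO[C:1]#[CH:7]>>C=CC[N:6]1[CH2:3][CH:7]=[C:1](OC)[O:2]1`. To name the molecules: partner A is `C=CC[N+:6](=[CH2:3])[O-:2]`, which bears O2, C3 and N6, and partner B is `[CH:7]#[C:1]OC`, which bears C1 and C7. In partner A the atoms O2, N6 and C3 stand in a row, with a formal negative charge on O2 and a formal positive charge on N6. An allyl group hangs on N6. In partner B the triple bond runs from C1 to C7, and a methoxy group stands on C1. C3-C7 forms. O2-C1 forms. That closes a ring of five atoms: O2, N6, C3, C7 and C1.

Now the forecaster's reasoning. The forecaster argued that the methoxy group pushes electron density toward C7. It reasoned that C7 would be the nucleophilic end of the triple bond and C1 the electrophilic end. On the other molecule, the forecaster pictured C3 as electrophilic and O2 as nucleophilic. The forecaster concluded that each nucleophilic end would meet an electrophilic one. From this it expected C3-C7 to be the shorter of the two new contacts at the saddle point, and O2-C1 was expected to be the longer one. The forecaster thought the matched pairing should bring the barrier down, while bending the triple bond was expected to cost something. Both contacts should still be long, the forecaster reasoned, and its guess for the position of the transition state was central.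

I turn to the calculation, geometry before anything else. I take the carbon-carbon contact and commit to it. The optimised saddle point has C3-C7 at 2.20 Å at the transition state, against C3-C7 at 1.51 Å at the product end of the path. The blind forecast of 2.20 Å for C3-C7 at the transition state came out exactly right, which counts as a hit. Next, the carbon-oxygen contact. Here the structure shows O2-C1 at 2.28 Å, and the ring ends with O2-C1 at 1.37 Å at the product end of the path. On that distance, the blind forecast of 2.40 Å for O2-C1 at the transition state came out 0.12 Å too long, which counts as a hit.

Lengths done. How high is the climb? I need a convention for that: what follows is electronic energy at ωB97M-V/def2-TZVP on geometries from B3LYP-D3(BJ)/def2-SVP in the gas phase wherever nothing else is named, with each barrier counted from the complex of the two partners. I note in passing a 5.0 kcal/mol barrier in electronic energy above the separated molecules at B3LYP-D3(BJ)/def2-SVP in the gas phase. The number I am after is a 16.2 kcal/mol barrier in electronic energy above the complex of the two partners at ωB97M-V/def2-TZVP//B3LYP-D3(BJ)/def2-SVP in the gas phase. As to this height, the blind forecast of 13.0 kcal/mol for the barrier in electronic energy above the complex of the two partners at ωB97M-V/def2-TZVP//B3LYP-D3(BJ)/def2-SVP in the gas phase came out 3.2 kcal/mol too low. The other end of the path comes with a reaction energy in electronic energy between the minima at the two ends of the path at ωB97M-V/def2-TZVP//B3LYP-D3(BJ)/def2-SVP in the gas phase that comes to -55.5 kcal/mol.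

One question is left. How far along does the saddle point sit? I need bond orders for it, and a word on what they mean: bond orders are Wiberg bond orders in the IAO basis and charges are IAO charges, at B3LYP-D3(BJ)/def2-SVP. For the carbon-carbon bond, C3-C7 has covered 32% of the way to its product bond order at the transition state. For the carbon-oxygen bond, O2-C1 has covered 23% of the way to its product bond order. I also note that on average the two forming bonds stand at 27% of their change in bond order. The blind forecast that the transition state would be central does not hold: the saddle point is early.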